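`[CH:7]#[N+:3][CH2-:9].CC(=O)N(C)[C:4](C)=[CH2:8]`

Let us put the bonds on the board, and then everything else. Two bonds have to be made: C7-C4 forms, and C9-C8 forms. Nothing is marked as breaking. The reaction as a whole is `[CH:7]#[N+:3][CH2-:9].CC(=O)N(C)[C:4](C)=[CH2:8]>>CC(=O)N(C)[C@:4]1(C)[CH:7]=[N:3][CH2:9][CH2:8]1`.

Now the partners. One is `[CH:7]#[N+:3][CH2-:9]`, a chain of three atoms: C7 at one end, N3 with a formal positive charge in the middle, and C9, a methylene end with a formal negative charge, at the other. The second partner is `CC(=O)N(C)[C:4](C)=[CH2:8]`. Its alkene carbon C4 carries a methyl group and the amide nitrogen, while C8 is an unsubstituted methylene end. In the drawing of the product, `CC(=O)N(C)[C@:4]1(C)[CH:7]=[N:3][CH2:9][CH2:8]1`, C4-C8 drops to a single bond, and N3-C7 drops from a triple to a double bond. Count around the product: C4, C7, N3, C9, C8, and we are at C4 again, so a five-membered ring has closed. C4 now holds four different neighbours and is a stereocentre.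

What do we want to know? How does the change of the bonds spread along the path? Where on that path does the transition state lie? How far along is each of the two new bonds there? And how high is the barrier?

Two conventions, so that we all read the numbers alike. On the bonds, by bond order is meant the Wiberg bond order in the IAO basis. On the energies, energies are given in electronic energy at B3LYP-D3(BJ)/def2-SVP in the gas phase, unless something else is named, and a barrier is counted from the complex of the two partners.

We begin at the reactant end, and we look at the two gaps that must close, C7 to C4 and C9 to C8. 1% into the stretch of the path in which the bonds change, the electronic energy at B3LYP-D3(BJ)/def2-SVP in the gas phase stands at 6.7 kcal/mol above the complex of the two partners; C7-C4 is 2.83 Å long (bond order 0.05), C9-C8 is 2.75 Å long (0.05).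

Next comes the question of shape, and the calculation finds that along the path the bonds change in one stage. Each new bond has its own midpoint in that stretch: C7-C4 reaches half of its change at 55% of the stretch of the path in which the bonds change, and C9-C8 reaches half of its change at 49% of that stretch.

Now the saddle point. Where is it? In the calculation, the transition state comes at 36% of that stretch. As for its character, judged by how far the bond changes have come, the transition state is early. And the two new bonds at that place? Here C9-C8 and C7-C4 are about equally far along at the transition state.

How high do we stand there? The computed path has a 12.6 kcal/mol barrier in electronic energy above the complex of the two partners at B3LYP-D3(BJ)/def2-SVP in the gas phase. Beside it we write the second value, on the same geometries: a 14.3 kcal/mol barrier in electronic energy above the complex of the two partners at ωB97M-V/def2-TZVP//B3LYP-D3(BJ)/def2-SVP in the gas phase.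

What remains is the product end. We look again at the same two contacts, which by now are ring bonds of the product as drawn, and at the energy that goes with them. 96% into the stretch of the path in which the bonds change, the electronic energy at B3LYP-D3(BJ)/def2-SVP in the gas phase stands at 40.3 kcal/mol below the complex of the two partners; C7-C4 is 1.80 Å long (bond order 0.86), C9-C8 is 1.63 Å long (0.96).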